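Take the two molecules as drawn, and read the groups off them with me: `C/[N+:7]([O-:1])=[CH:2]/c1ccc(Cl)cc1.C/[CH:5]=[CH:3]\C=O>>C[N:7]1[O:1][C@@H:3](C=O)[C@@H:5](C)[C@H:2]1c1ccc(Cl)cc1`. What sits on N7? A methyl group, and O1, which carries the formal negative charge while N7 carries the formal positive one. N7 is joined by a double bond to C2, and C2 holds one hydrogen and a para-chlorophenyl group. Now the other molecule. What sits on its double bond? You find a methyl group on C5 and a formyl group on C3, and each of these two carbons holds one hydrogen. The carbonyl carbon of that formyl group is bonded directly to C3.

The step drawn here, read from left to right, is a 1,3-dipolar cycloaddition of a nitrone to an alkene.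

Which bonds have to change? Compare the two sides of the arrow and you can name them. Two bonds form: C2-C5 and O1-C3. C2-N7 drops to a single bond, and C5-C3 drops to a single bond. On the right you have a ring of five atoms, N7, O1, C3, C5 and C2, with the methyl group on N7, the para-chlorophenyl group on C2, the methyl group on C5 and the formyl group on C3. The computed transition state is exo, with the carbonyl of the formyl group s-cis to the reacting C5-C3 double bond, and with the reacting atoms in a ring of five atoms.

You need two conventions for what comes next. Here the level is B3LYP-D3(BJ)/def2-SVP in the gas phase, energies are told in electronic energy and a barrier is measured from the complex of the two partners, save where something else is named. Bond orders are Wiberg bond orders in the IAO basis.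

Now put your finger on C2-C5 and O1-C3. In the calculation, at 3% of the stretch of the path in which the bonds change, the electronic energy at B3LYP-D3(BJ)/def2-SVP in the gas phase is 6.9 kcal/mol above the complex of the two partners, with C2-C5 at 2.68 Å (bond order 0.07), O1-C3 at 2.55 Å (0.05).

Where does the transition state lie? The transition state comes at 51% of the stretch of the path in which the bonds change. And how high is it? The calculation gives a barrier that comes to 19.9 kcal/mol in electronic energy above the complex of the two partners at B3LYP-D3(BJ)/def2-SVP in the gas phase. Beside it stands a barrier that comes to 22.9 kcal/mol in electronic energy above the complex of the two partners at ωB97M-V/def2-TZVP//B3LYP-D3(BJ)/def2-SVP in the gas phase.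

Is that transition state early, central or late? At the transition state the two forming bonds stand, on average, at 44% of their change in bond order; under 40% counts as early and over 60% as late, so it is central; the per cent of the stretch measures something else, the place on the way. The path has a single stage.

Now go back to C2-C5 and O1-C3. On the other side of the barrier, at 98% of the stretch of the path in which the bonds change, the electronic energy at B3LYP-D3(BJ)/def2-SVP in the gas phase is 0.7 kcal/mol below the complex of the two partners, with C2-C5 at 1.59 Å (bond order 0.92), O1-C3 at 1.58 Å (0.85). Note that the point at 98% of that stretch is not the path's end: its energy stands 8.8 kcal/mol above the minimum at the product end of the path. For the whole step you have a reaction energy that comes to -9.5 kcal/mol in electronic energy between the minima at the two ends of the path at B3LYP-D3(BJ)/def2-SVP in the gas phase. This step's reaction energy is better taken from ωB97M-V/def2-TZVP, which on the same geometries gives -19.3 kcal/mol.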